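The forecaster saw the drawn structures and the list of bonds that change, and it saw no energy and no length from the calculation. The drawing it had is this one: `C1CCCN(C1)Cc1c[nH]c([c:7](c1=O)[O-:5])CC.C=C[CH2:9][Br:3]>>c1(CC)[c:7]([O:5][CH2:9]C=C)c(c(CN2CCCCC2)c[nH]1)=O.[Br-:3]`. The drawing shows an SN2 attack on an alkyl halide by an aryloxide. On the left, the substrate carries its negative charge on O5, and O5 is bonded to ring carbon C7. The ring also bears an ethyl group and a ring carbonyl. In the allyl bromide, C9 is bonded to Br3. On the right, O5 is bonded to C9, and bromide stands alone as an ion. So O5-C9 forms and C9-Br3 breaks.

The forecaster reasoned that O5 would be only a moderate nucleophile. It thought the negative charge would spread into the ring and, mistakenly, onto the neighbouring carbonyl; that group is cross-conjugated, and resonance carries O5's charge to the ethyl-bearing ring carbon instead. The forecaster argued that charge would have to gather back onto O5 as it bonded, which should raise the barrier. Other features should work the opposite way. The forecaster judged that C9 would be an open primary centre. It expected the neighbouring vinyl group to stabilise that carbon at the saddle point and to lower the barrier. Bromide should be a good leaving group. The forecaster weighed these effects against each other and guessed a single figure for the barrier. It also guessed a length for each of the two reacting bonds. It expected C9-Br3 to stretch beyond its normal length. O5-C9 should remain longer than the finished ether bond.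

Now the calculation. A neural network potential named OrbMol v2 gave both energies and geometries. Counting starts at the two partners' complex, with gas-phase electronic energy, unless noted. For this displacement the computation returns a barrier that comes to 8.9 kcal/mol. The blind forecast of 13.0 kcal/mol for the barrier proved 4.1 kcal/mol too high. One initial conformer underlies the barrier.

Next comes the transition state itself. GFN2-xTB yielded charges and Wiberg bond orders. The saddle point has a bond order of 0.25 for O5-C9 at the transition state and a bond order of 0.49 for C9-Br3, beside a bond order of 1.33 for C7-O5. The substrate has given up charge at the saddle point, and the allyl bromide has taken up charge at the transition state. The optimised structure has O5-C9-Br3 at 168° at the transition state.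

The bond to bromide is the next question. The reactant has C9-Br3 at 1.98 Å at the path's reactant end, and the saddle point has C9-Br3 of length 2.42 Å in the transition structure. The forecast of 2.38 Å for C9-Br3 turned out 0.04 Å too short. That leaves the new bond to oxygen. The product has O5-C9 at 1.43 Å at the product end of the path, and the saddle point has O5-C9 of length 2.12 Å at the transition state. The guess of 2.00 Å for O5-C9 was 0.12 Å too short. The potential approximates ωB97M-V/def2-TZVPD.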